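`COc1ccc([C:1]([N-:3][N+:8]#[C:5]C)=[O:2])cc1`

What sits on the reacting atoms, read off the drawing: a para-methoxyphenyl group on C1 and a methyl group on C5, in `COc1ccc([C:1]([N-:3][N+:8]#[C:5]C)=[O:2])cc1>>COc1ccc(-[c:1]2[n:3][n:8][c:5](C)[o:2]2)cc1`. As drawn, from left to right, this step is a ring closure of an N-acyl nitrile imine to a 1,3,4-oxadiazole. The reactant is an open chain. C1 is a carbonyl carbon, double-bonded to O2 and single-bonded to N3. N3 carries the formal negative charge and is bonded to N8, which carries the formal positive charge. N8 is triple-bonded to C5. The chain from O2 through C1, N3 and N8 to C5 holds five atoms, and its two ends are O2 and C5. C5 has two neighbours as drawn in the reactant, N8 and the methyl carbon; in the product it has three, with O2 as the third. The product has no formal charges, and its five-membered ring runs C1, N3, N8, C5, O2. C5-O2 forms and closes that ring. C1-O2 drops to a single bond, N3-C1 rises to a double bond, and C5-N8 drops to a double bond. Each barrier stands above the reactant at its lowest located minimum; no structure was relaxed in a solvent model: each such model acts on the gas-phase geometries as they are; one level serves throughout, B3LYP-D3(BJ)/def2-SVP, and the energies are electronic. The barrier of this step is 6.9 kcal/mol in the gas phase, 7.7 kcal/mol in a conductor-like polarizable continuum model of toluene; that makes a shift of +0.8 kcal/mol. Among the steps counted for the class, 134 in all, the shift of the barrier has +0.8 kcal/mol as its median and +0.3 kcal/mol to +1.0 kcal/mol as the span of eight in ten; this step is one of the counted; it lies within that span. When a further step of the class is taken up, the barrier in the conductor-like model of toluene is estimated as the one in the gas phase plus 0.8 kcal/mol, the margin being 0.5 kcal/mol, the farthest that the span runs from its median; that margin is on the change of medium alone; with 0.5 kcal/mol of margin on 0.8 kcal/mol, eight cases of ten share the sign of the shift, while its size runs from +0.3 kcal/mol to +1.0 kcal/mol. For the step at hand, 6.9 kcal/mol plus 0.8 kcal/mol gives 7.7 kcal/mol, the very value computed in the conductor-like model of toluene, to the tenth; without the 0.8 kcal/mol of the rule the gap is 0.8 kcal/mol.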